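The ring of atoms in which the bonds change closes in this step: `C[C:6]#[N+:8][O-:4].O=C1C=C(F)C(=O)[CH:5]=[CH:1]1>>C[C:6]1=[N:8][O:4][C@@H:1]2C(=O)C=C(F)C(=O)[C@H:5]12`. The step drawn here, read from left to right, is a 1,3-dipolar cycloaddition of a nitrile oxide to an alkene. On the left stands the nitrile oxide `C[C:6]#[N+:8][O-:4]`: its carbon C6 carries a methyl group and is triple-bonded to N8, N8 bears the formal positive charge and O4 the formal negative charge. Its partner `O=C1[CH:1]=[CH:5]C(=O)C(F)=C1` is a six-membered carbon ring with two carbonyl groups opposite each other and two carbon-carbon double bonds. One of these double bonds carries the fluorine; the other, C5-C1, is the alkene of the step, with a hydrogen on each of its carbons. On the right stands one molecule, `C[C:6]1=[N:8][O:4][C@@H:1]2C(=O)C=C(F)C(=O)[C@H:5]12`, with two rings fused along C1-C5. Two bonds form: the new bond C6-C5 and the new bond O4-C1. The new ring has five members, C6, N8, O4, C1 and C5 in that order. No bond breaks as drawn. C5-C1 drops to a single bond, and C6-N8 is drawn as a double bond on the product side. The formal charges on N8 and O4 are gone from the product. The fluorine-bearing carbon lies two bonds from C5, with a carbonyl carbon between them, and C5 is the alkene carbon that receives C6. C1 and C5 are drawn as stereocentres in the product.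
Everything here is at B3LYP-D3(BJ)/def2-SVP in the gas phase, the geometries and harmonic frequencies too; both reaction energies are taken between the separate, relaxed molecules of the two sides, the reactant side's energy being taken off the product side's; in this class two molecules become one; free energies are for ideal gases at 298.15 K, each species at 1 atm. The electronic reaction energy of this step, -34.3 kcal/mol, becomes -18.3 kcal/mol in free energy: the correction amounts to +16.0 kcal/mol. The entropy term alone comes to +13.6 kcal/mol: the product is one molecule where two moved and turned freely, and that motion is now vibration; the rest of the correction, +2.4 kcal/mol, is zero-point energy and thermal enthalpy. Over 22,021 computed steps of every class in which two molecules become one (up to 28 non-hydrogen atoms), the median of the corrections is +18.1 kcal/mol and four in five fall between +16.1 kcal/mol and +19.7 kcal/mol; where no class is known, add 18.1 kcal/mol to the electronic reaction energy and keep a margin of 2.0 kcal/mol. That count is mostly of cycloadditions, though, and a whole class of any kind can lie outside its margin, often at about 15 kcal/mol. The 1,539 steps counted for this class have their median correction at +17.3 kcal/mol, and four in five of the corrections lie between +15.4 kcal/mol and +18.5 kcal/mol; the step told here stands inside that range. For a further step of the class: add 17.3 kcal/mol to its electronic reaction energy to obtain the one in free energy; margin 1.9 kcal/mol, as far as that range reaches from the median; it is the correction's spread that the margin measures: how accurate the reaction energy is at this level is another matter. Worked on this step, the rule by the count of molecules gives -16.2 kcal/mol; computed: -18.3 kcal/mol; 2.1 kcal/mol apart, outside the count's margin of 2.0 kcal/mol. With the class known, -34.3 kcal/mol plus 17.3 kcal/mol comes to -17.0 kcal/mol, which leaves 1.3 kcal/mol to the computed -18.3 kcal/mol, inside the class's margin of 1.9 kcal/mol; here the class's rule comes nearer. This step's electronic reaction energy is better taken from ωB97M-V/def2-TZVP, which on the same geometries gives -41.5 kcal/mol.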